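`COC[C:8](=[C:5]=[O:9])[C:10](C)=[O:3].[CH2:4]=[O:7]`

Notes for later. C5 is the carbonyl carbon of the ketene, double-bonded to O9 and to C8. C8 carries a methoxymethyl group and the acetyl carbon C10, and C10 holds a methyl group and the carbonyl oxygen O3. The partner is formaldehyde, with its methylene end at C4 and its oxygen at O7. The step as drawn: `COC[C:8](=[C:5]=[O:9])[C:10](C)=[O:3].[CH2:4]=[O:7]>>COC[C:8]1=[C:10](C)[O:3][CH2:4][O:7][C:5]1=[O:9]`. The step drawn here, read from left to right, is a [4+2] cycloaddition of an alpha-oxoketene with a carbonyl compound to a 1,3-dioxin-4-one.

Now read the drawing atom by atom. The chain O3, C10, C8, C5 has four atoms, and each of its ends meets one atom of formaldehyde: O3 meets C4, and C5 meets O7. So two bonds form, O3-C4 and C5-O7. The ring in the drawn product has six atoms. C4 ends up as a methylene between O3 and O7, and C10 keeps its methyl group. C10-C8 rises to a double bond. O3-C10 drops to a single bond. C8-C5 drops to a single bond. C4-O7 drops to a single bond. C5-O9 is drawn double on both sides.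

Two conventions for everything below. For the energies, barriers are counted from the complex of the two partners; unless something else is named they are given in electronic energy, in the gas phase, at B3LYP-D3(BJ)/def2-SVP. For the bonds, bond orders are Wiberg bond orders in the IAO basis.

Look at O3-C4 and C5-O7 near the start of the stretch: at 1% of the stretch of the path in which the bonds change the electronic energy at B3LYP-D3(BJ)/def2-SVP in the gas phase is 4.3 kcal/mol above the complex of the two partners, with O3-C4 at 2.36 Å (bond order 0.09), C5-O7 at 2.49 Å (0.05).

Where does the transition state lie? The transition state lies at 32% of the stretch of the path in which the bonds change.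

How high does it stand? The climb comes out as a barrier in electronic energy above the complex of the two partners at B3LYP-D3(BJ)/def2-SVP in the gas phase that comes to 5.8 kcal/mol. Next to it stands a barrier in electronic energy above the complex of the two partners at ωB97M-V/def2-TZVP//B3LYP-D3(BJ)/def2-SVP in the gas phase that comes to 9.1 kcal/mol.

How far have the two forming bonds come at the transition state, going by bond order? The two forming bonds have made 17% of their change in bond order at the transition state, on average: by that measure (under 40% early, over 60% late) it is early; where it lies on the way, in per cent of the stretch, is another measure.

Along the path the bonds change in one stage.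

Back to O3-C4 and C5-O7 once more, the two distances that close the ring: at 77% of the stretch of the path in which the bonds change the electronic energy at B3LYP-D3(BJ)/def2-SVP in the gas phase is 12.6 kcal/mol below the complex of the two partners, with O3-C4 at 1.65 Å (bond order 0.72), C5-O7 at 1.58 Å (0.73).

At 77% of that stretch the path is not yet at its end: the energy there lies 18.0 kcal/mol above the minimum at the product end of the path. The calculation gives a reaction energy of -30.6 kcal/mol in electronic energy between the minima at the two ends of the path at B3LYP-D3(BJ)/def2-SVP in the gas phase.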